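Bonds to make and break, as drawn in `o1c[c:8](c(=S)c(c1C)C(=O)NCc1ccc(cc1)OC)[O-:2].[CH3:5][Br:9]>>S=c1[c:8](coc(C)c1C(=O)NCc1ccc(OC)cc1)[O:2][CH3:5].[Br-:9]`: O2-C5 forms and C5-Br9 breaks. In kind, the step is an SN2 attack on an alkyl halide by an aryloxide. In the substrate O2 sits on the ring carbon C8 and carries the formal negative charge; C5 is the methyl carbon of the bromomethane, bonded to Br9. In the products O2 bears the methyl group and bromide stands alone with the negative charge.

What I want pinned down for later: how high is the barrier of this step, and which number do I mean when I say "the barrier"? In which kind of energy, and counted from what? One saddle point, several correct numbers.

Note to self on the setting: the scale is gas-phase electronic energy, from the separate molecules, except where stated. OrbMol v2 (a neural network potential) yielded the coordinates and energies. In that setting the saddle point has a 3.5 kcal/mol barrier, in electronic energy, above the isolated molecules. The path was followed from one initial conformer.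

Next, the kind of energy, beginning from the bare electronic number. Reminder on low modes after Grimme: each vibration's entropy lies between that of a harmonic oscillator and that of a free rotor, the softer vibration sitting closer to the rotor, with zero-point energy and enthalpy staying harmonic. Now the shift for this step: free energy (1 atm, 298 K, low modes treated after Grimme) in place of electronic energy lifts the barrier measured from the isolated molecules by 11.6 kcal/mol. The saddle point, in this kind of energy, has a 15.1 kcal/mol barrier, in free energy, above the separated molecules.

Next, the zero. Two partners give two candidates: the molecules apart, or the minimum that the two form with each other on the reactant side. How far apart do these two zeros lie? For this pair, the electronic barrier is 10.7 kcal/mol higher from the two partners' complex than from the isolated molecules. That second zero gives the saddle point a 14.2 kcal/mol barrier, in electronic energy, above the partners' complex. The fourth number for the same saddle point is a 15.4 kcal/mol barrier, in free energy, above the two partners' complex. The potential imitates ωB97M-V in def2-TZVPD.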